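`CCc1cn[c:3]([O:2]/[CH:5]=[N:1]/C)nc1`

Notes to self, starting with the reacting atoms. C3 is the pyrimidine ring carbon between the two ring nitrogens, and it carries O2. O2 links to C5, a carbon bearing one hydrogen, and C5 is double-bonded to N1. N1 carries a methyl group. An ethyl group sits on the ring carbon opposite C3.

The step as drawn: `CCc1cn[c:3]([O:2]/[CH:5]=[N:1]/C)nc1>>CCc1cn[c:3]([N:1](C)[CH:5]=[O:2])nc1`.

Reading across the arrow, the C3-N1 bond forms and the C3-O2 bond breaks, so the ring moves from O2 to N1. C5-N1 drops to a single bond, and O2-C5 rises to a double bond. In the product, N1 carries the ring, the methyl group and C5.

The step drawn here, read from left to right, is a Chapman rearrangement.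

The forecaster pictured the lone pair of N1 attacking C3 with C3-O2 lengthening in a single shift. It reasoned that the two ring nitrogens would stabilise the negative charge developing on the ring. The forecaster expected the tight cyclic geometry to cost energy. It also assumed that O2 would have to leave unassisted. The forecaster judged that these costs would be offset by the ring nitrogens only in part.

For the overall energy change, the forecaster argued that the amide would lie below its imidate isomer because the new carbon-oxygen double bond would outweigh the carbon-nitrogen double bond and the ether link. It also reasoned that the bond from N1 to the ring would be strong.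

How high is the saddle point, then? Unless something else is named, an energy here is an electronic energy at ωB97M-V/def2-TZVP on geometries from B3LYP-D3(BJ)/def2-SVP in the gas phase and a barrier is counted from the reactant at its lowest located minimum. The calculation finds a barrier of 36.7 kcal/mol at ωB97M-V/def2-TZVP//B3LYP-D3(BJ)/def2-SVP in the gas phase, in electronic energy, above the reactant at its lowest located minimum for this shift. For the climb, the blind forecast of 32.0 kcal/mol for the barrier in electronic energy above the reactant at its lowest located minimum at ωB97M-V/def2-TZVP//B3LYP-D3(BJ)/def2-SVP in the gas phase came out 4.7 kcal/mol too low.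

Next I want the same saddle point under the other methods. Level after level on the same structures (the saddle point and the minima on both sides, from B3LYP-D3(BJ)/def2-SVP), the barrier in electronic energy above the reactant at its lowest located minimum in the gas phase reads 35.2 kcal/mol at B3LYP-D3(BJ)/def2-SVP, 35.9 kcal/mol at B3LYP-D3(BJ)/6-31G(d), 39.2 kcal/mol at M06-2X/def2-TZVP, 33.2 kcal/mol at PBE0-D3(BJ)/def2-SVP and 36.7 kcal/mol at ωB97M-V/def2-TZVP.

It helps to set each one against the level that supplied the geometries. Taking them one at a time, in electronic energy in the gas phase, the change from B3LYP-D3(BJ)/def2-SVP to B3LYP-D3(BJ)/6-31G(d)//B3LYP-D3(BJ)/def2-SVP moves the barrier, counted from the reactant at its lowest located minimum, by 0.7 kcal/mol: the two values count as about the same. Then, in electronic energy in the gas phase, the change from B3LYP-D3(BJ)/def2-SVP to M06-2X/def2-TZVP//B3LYP-D3(BJ)/def2-SVP raises the barrier, counted from the reactant at its lowest located minimum, by 4.0 kcal/mol. And in electronic energy in the gas phase, the change from B3LYP-D3(BJ)/def2-SVP to PBE0-D3(BJ)/def2-SVP//B3LYP-D3(BJ)/def2-SVP lowers the barrier, counted from the reactant at its lowest located minimum, by 2.0 kcal/mol.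

Where does the step lead once the amide has formed? The path ends on a -16.0 kcal/mol reaction energy at ωB97M-V/def2-TZVP//B3LYP-D3(BJ)/def2-SVP in the gas phase, in electronic energy, between the minima at the two ends of the path. The same path carries a -19.8 kcal/mol reaction energy at B3LYP-D3(BJ)/def2-SVP in the gas phase, in electronic energy, between the minima at the two ends of the path. The step also shows a -23.7 kcal/mol reaction energy at ωB97M-V/def2-TZVP//B3LYP-D3(BJ)/def2-SVP in the gas phase, in electronic energy, between the reactant and the product, each at its lowest located minimum. The blind forecast of -17.0 kcal/mol for the reaction energy in electronic energy between the reactant and the product, each at its lowest located minimum at ωB97M-V/def2-TZVP//B3LYP-D3(BJ)/def2-SVP in the gas phase came out 6.7 kcal/mol too high.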